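The ring partner `C[C:8]1=[CH:2]C[CH:5]=[CH:1]1` is a five-membered carbocycle that holds two conjugated double bonds. Its reacting atoms are C2, C8, C1 and C5. C8 carries a methyl group, while C2, C1 and C5 each carry one hydrogen. C2 and C5, the ends of the four-carbon unit, are joined through the ring's one methylene group. The open-chain partner `N#C/[CH:7]=[CH:3]/C#N` is an alkene, C7 and C3, with one cyano group on each carbon, the two groups placed trans across the double bond.

The fork lies in the products. In both paths two bonds form, C2-C7 and C5-C3. In both paths C2-C8 drops to a single bond, C1-C5 drops to a single bond and C7-C3 drops to a single bond, while C8-C1 rises to a double bond. The six reacting atoms form a ring of six at the transition state, and the product is a bicyclic skeleton with the methylene group as its bridge. Path 2 gives `C[C:8]1=[CH:1][C@@H:5]2C[C@H:2]1[C@@H:7](C#N)[C@@H:3]2C#N` and path 1 gives `C[C:8]1=[CH:1][C@@H:5]2C[C@H:2]1[C@H:7](C#N)[C@H:3]2C#N`. The two products differ only in the configuration at C7 and C3, the carbons that bear the cyano groups. C7 is the carbon that bonds to C2, the neighbour of the methyl-bearing C8, and C3 bonds to C5 at the other end.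

From the structures alone the forecaster reasoned that the methyl group on C8 would enlarge the orbital share at the neighbouring end C2. It thought that the cyano group on C7 would draw extra stabilisation from lying close to the methyl-bearing end of the developing double bond. The methyl group was thought to leave room for that arrangement. The forecaster expected that path 1 would have the lower barrier, and it reasoned that the gap should be small since a single methyl group would be the only thing that tells the two arrangements apart.

For the energies, the level is ωB97M-V/def2-TZVP//B3LYP-D3(BJ)/def2-SVP in the gas phase and the energies are given in electronic energy, unless something else is named; a barrier is counted from the separated molecules. On the question of the barriers, the blind forecast that path 1 would have the lower barrier does not hold: the barrier in electronic energy above the separated molecules at ωB97M-V/def2-TZVP//B3LYP-D3(BJ)/def2-SVP in the gas phase on path 1, 8.6 kcal/mol, and that on path 2, 9.1 kcal/mol, are about the same. Set against each other, the barrier in electronic energy above the separated molecules at ωB97M-V/def2-TZVP//B3LYP-D3(BJ)/def2-SVP in the gas phase of path 2 and that of path 1 lie 0.5 kcal/mol apart, which counts as about the same. In the ranking of the two routes, path 1 and path 2 lie too close to name a winner.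

The geometry of the two saddle points comes next. For the forming bonds of path 2, the optimised structure has this: C5-C3 at the transition state of path 2, 2.24 Å, is longer than C2-C7, 2.20 Å. In path 1, C2-C7 at the transition state of path 1, 2.21 Å, and C5-C3, 2.24 Å, are about the same. For the progress of the bonds, by bond order is meant the Wiberg bond order in the IAO basis, at B3LYP-D3(BJ)/def2-SVP. Judged by that measure, at the transition state of path 2, C2-C7 and C5-C3 are about equally far along, and at the transition state of path 1, C2-C7 and C5-C3 are about equally far along. As for the place of the saddle point along the way, the transition state is early in both paths. Side by side, the two paths are about the same in the C2-C7 distance, the C5-C3 distance, the mean share of their change in bond order that the two forming bonds have made and the synchronicity, all at the transition state.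

The product side remains. For the two bicyclic products, the reaction energy in electronic energy between the separate, relaxed molecules of the two sides at ωB97M-V/def2-TZVP//B3LYP-D3(BJ)/def2-SVP in the gas phase on path 1, -35.4 kcal/mol, and that on path 2, -35.0 kcal/mol, are about the same. At the geometry's own level the calculation finds that the barrier in electronic energy above the separated molecules at B3LYP-D3(BJ)/def2-SVP in the gas phase on path 1, 3.7 kcal/mol, and that on path 2, 4.7 kcal/mol, are about the same.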